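Let us start with what is drawn. The reactant is `C[CH2:3][C@@H:5](N)[C@H:6](C)[O:4]N` and the product is `C[CH2:3][C@H:6](C)[C@@H:5](N)[O:4]N`. C5 and C6 are neighbours, joined by a bond that is there on both sides of the arrow. C5 carries an amino group and the methylene C3 of an ethyl group. C6 carries a methyl group and the oxygen O4, which in turn bears its own amino group. Across the arrow the two substituents swap carbons. C5-C3 breaks and C6-C3 forms, so the ethyl group ends up on C6. C6-O4 breaks and C5-O4 forms, so the aminooxy group ends up on C5. The reacting atoms C3, C5, C6 and O4 make a ring of four atoms at the transition state.

What would one say from the drawing alone? The forecaster reasoned that two groups trading places across a saturated bond should pass through a high-lying transition state with both groups partly bonded to both carbons. It reasoned that the carbon-oxygen bond is the weaker and more polar of the two breaking bonds, so the oxygen should begin its move while the ethyl group would still be anchored. The forecaster thought that neither the amino group on C5 nor the methyl group on C6 would supply a polar push, but it was mistaken about the amino group, whose lone pair can stabilise positive charge at C5. It expected the exchange of the carbon-carbon bonds to be the costly part, and it guessed a very high barrier for that reason. The forecaster judged reactant and product to be isomers of nearly equal stability, so the transition state should sit centrally. It expected C5-O4 to change before C6-C3, and it expected the path to run in two phases.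

Now we walk the path, and we need our conventions on the board. For energies, barriers are counted from the minimum at the reactant end of the path; unless something else is named they are given in electronic energy, in the gas phase, at B3LYP-D3(BJ)/def2-SVP. For the bonds, by bond order is meant the Wiberg bond order in the IAO basis, by charge the IAO charge.

We stop on the way up and look at all four distances around the ring: at 26% of the stretch of the path in which the bonds change the electronic energy at B3LYP-D3(BJ)/def2-SVP in the gas phase is 76.2 kcal/mol above the minimum at the reactant end of the path, with C6-C3 at 2.29 Å (bond order 0.14), C5-O4 at 2.44 Å (0.03), C5-C3 at 2.12 Å (0.56), C6-O4 at 1.89 Å (0.57).

Where is the top of the path, and what is the barrier? In the calculation the transition state lies at 40% of the stretch of the path in which the bonds change. The climb to it is a barrier in electronic energy above the minimum at the reactant end of the path at B3LYP-D3(BJ)/def2-SVP in the gas phase that comes to 87.9 kcal/mol. On the same geometries the second functional yields a barrier in electronic energy above the minimum at the reactant end of the path at ωB97M-V/def2-TZVP//B3LYP-D3(BJ)/def2-SVP in the gas phase that comes to 93.7 kcal/mol. Regarding that height, the blind forecast of 62.0 kcal/mol for the barrier in electronic energy above the minimum at the reactant end of the path at B3LYP-D3(BJ)/def2-SVP in the gas phase came out 25.9 kcal/mol too low. As to the location of the saddle point, the blind forecast that the transition state would be central holds: judged by how far the bond changes have come, the transition state is central.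

Beyond the top we look at the same four contacts again, with an eye on what holds C3 and O4 to the two carbons: at 52% of the stretch of the path in which the bonds change the electronic energy at B3LYP-D3(BJ)/def2-SVP in the gas phase is 79.7 kcal/mol above the minimum at the reactant end of the path, with C6-C3 at 1.99 Å (bond order 0.65), C5-O4 at 2.28 Å (0.27), C5-C3 at 2.35 Å (0.09), C6-O4 at 2.21 Å (0.09). The guess that the oxygen would move while the ethyl group was still anchored does not hold: at each stop C5-C3 and C6-O4 have about the same bond order.

Which of the bonds to oxygen moves when? For the pair at O4, along the path C5-O4 lags behind C6-O4. The blind forecast that C5-O4 would change before C6-C3 along the path has the numbers leaning against it: they put C6-C3 ahead, though not by enough on every measure for a firm call. What remains is the profile of the path as a whole: the forecast that the path would run in two stages does not hold: the path has a single stage.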